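Take the two ends of the chain in `CC[CH2:5]/[CH:6]=[CH:9]\[CH:8]=[CH:1]/[C:10](C)=[CH2:2]>>CC\[CH:5]=[CH:6]/[CH:9]=[CH:8]\[CH:1]=[C:10](\C)[CH3:2]`. C5 carries an ethyl group and H5. C2 is a methylene end joined to C10, and C10 bears a methyl group. Between the ends lie C6, C9, C8 and C1.

What has to happen to these atoms? H5 must move from C5 to C2: the H5-C5 bond breaks and the H5-C2 bond forms. C10-C2, C6-C9 and C8-C1 drop to single bonds, while C5-C6, C9-C8 and C1-C10 rise to double bonds. As drawn, from left to right, this step is a [1,7]-sigmatropic hydrogen shift.

How high should the barrier be, judged from the structures alone? The forecaster reasoned that the carbon-hydrogen bond would break with little compensation until the new bond was well formed. It pictured a twisted transition structure with the hydrogen shared between two carbons. It thought the ethyl group on C5 would help a little by making the breaking bond a secondary allylic one.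

And the reaction energy? The forecaster reasoned that both sides are conjugated trienes, so the change should come from the substitution patterns. It reasoned that a trisubstituted alkene in place of the terminal methylene would stabilise the system, and that the step should run mildly downhill.

Every height needs its terms: barriers are counted from the reactant at its lowest located minimum; unless something else is named they are given in electronic energy, in the gas phase, at ωB97M-V/def2-TZVP//B3LYP-D3(BJ)/def2-SVP. Then how high is the saddle point? The calculation arrives at a 26.3 kcal/mol barrier in electronic energy above the reactant at its lowest located minimum at ωB97M-V/def2-TZVP//B3LYP-D3(BJ)/def2-SVP in the gas phase. The blind forecast of 26.0 kcal/mol for the barrier in electronic energy above the reactant at its lowest located minimum at ωB97M-V/def2-TZVP//B3LYP-D3(BJ)/def2-SVP in the gas phase lies 0.3 kcal/mol under the calculated value and counts as a hit.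

Does the count depend on where it starts? A second starting point gives a 21.6 kcal/mol barrier in electronic energy above the minimum at the reactant end of the path at ωB97M-V/def2-TZVP//B3LYP-D3(BJ)/def2-SVP in the gas phase.

Does the height depend on the level? With the saddle point and the minima on both sides kept as optimised at B3LYP-D3(BJ)/def2-SVP, the barrier in electronic energy above the reactant at its lowest located minimum in the gas phase comes to 20.1 kcal/mol at B3LYP-D3(BJ)/def2-SVP, 23.9 kcal/mol at M06-2X/6-31G(d), 20.0 kcal/mol at PBE0-D3(BJ)/def2-TZVP and 26.3 kcal/mol at ωB97M-V/def2-TZVP. How far does each level stand from the geometry's own? Set against B3LYP-D3(BJ)/def2-SVP, M06-2X/6-31G(d)//B3LYP-D3(BJ)/def2-SVP raises the barrier, counted from the reactant at its lowest located minimum, by 3.8 kcal/mol, both in electronic energy in the gas phase. Set against B3LYP-D3(BJ)/def2-SVP, PBE0-D3(BJ)/def2-TZVP//B3LYP-D3(BJ)/def2-SVP moves the barrier, counted from the reactant at its lowest located minimum, by 0.1 kcal/mol, which counts as about the same, both in electronic energy in the gas phase.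

Does a continuum medium matter? Going from the gas phase to a conductor-like polarizable continuum model of acetonitrile at B3LYP-D3(BJ)/def2-SVP, in electronic energy, moves the barrier, counted from the reactant at its lowest located minimum, by 0.6 kcal/mol, which counts as about the same, and going from the gas phase to the SMD (solvation model based on density) continuum model of acetonitrile at B3LYP-D3(BJ)/def2-SVP, in electronic energy, moves the barrier, counted from the reactant at its lowest located minimum, by 0.6 kcal/mol, which counts as about the same. The second solvent comes next: going from the gas phase to a conductor-like polarizable continuum model of toluene at B3LYP-D3(BJ)/def2-SVP, in electronic energy, moves the barrier, counted from the reactant at its lowest located minimum, by 0.3 kcal/mol, which counts as about the same, and going from the gas phase to the SMD (solvation model based on density) continuum model of toluene at B3LYP-D3(BJ)/def2-SVP, in electronic energy, moves the barrier, counted from the reactant at its lowest located minimum, by 0.4 kcal/mol, which counts as about the same.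

The last question is where the step leads. The path has a reaction energy in electronic energy between the minima at the two ends of the path at ωB97M-V/def2-TZVP//B3LYP-D3(BJ)/def2-SVP in the gas phase that comes to -5.5 kcal/mol. The geometry's own level has a reaction energy in electronic energy between the minima at the two ends of the path at B3LYP-D3(BJ)/def2-SVP in the gas phase that comes to -4.8 kcal/mol. The step also shows a reaction energy in electronic energy between the separate, relaxed molecules of the two sides at ωB97M-V/def2-TZVP//B3LYP-D3(BJ)/def2-SVP in the gas phase that comes to -4.4 kcal/mol. The blind forecast of -4.0 kcal/mol for the reaction energy in electronic energy between the separate, relaxed molecules of the two sides at ωB97M-V/def2-TZVP//B3LYP-D3(BJ)/def2-SVP in the gas phase lies 0.4 kcal/mol over the calculated value and counts as a hit.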